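Exam question: how high is the barrier of the step `[NH:5]=[CH2:9].[H]/N=[C:3](/C(=O)O)[NH:7]C>>[H]/N=[C:3](/C(=O)O)[NH:5][CH2:9][NH:7]C`, and how far does that number differ from level to level?

In `[H]/N=[C:3](\[NH:7]C)C(=O)O`, C3 carries three groups: an imine nitrogen bearing a hydrogen, a carboxylic acid group, and N7, which bears a hydrogen and a methyl group. In `[CH2:9]=[NH:5]`, N5 bears a hydrogen and is doubly bonded to C9, a methylene end. In the product `[H]/N=[C:3](\[NH:5][CH2:9][NH:7]C)C(=O)O`, N5 sits on C3, and C9 links N5 to N7. Two bonds form, C9-N7 and N5-C3, and one breaks, N7-C3, while C9-N5 drops to a single bond. At the saddle point, the reacting atoms C3, N5, C9 and N7 form a ring of four atoms.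

This saddle point and the minima on both sides were optimised at B3LYP-D3(BJ)/def2-SVP; each other level is a single point on those geometries. How high is the barrier at the geometry's own level, what does each other level give, and how large is each shift?

What follows is electronic energy at B3LYP-D3(BJ)/def2-SVP in the gas phase wherever nothing else is named, with each barrier counted from the separated molecules. The calculation arrives at a 44.4 kcal/mol barrier in electronic energy above the separated molecules at B3LYP-D3(BJ)/def2-SVP in the gas phase.

The next level by name has the same basis set. Its single point yields a 51.2 kcal/mol barrier in electronic energy above the separated molecules at B3LYP/def2-SVP//B3LYP-D3(BJ)/def2-SVP in the gas phase. Going from B3LYP-D3(BJ)/def2-SVP to B3LYP/def2-SVP//B3LYP-D3(BJ)/def2-SVP, in electronic energy in the gas phase, raises the barrier, counted from the separated molecules, by 6.8 kcal/mol.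

The remaining level has another functional and another basis set. Its single point comes to a 46.6 kcal/mol barrier in electronic energy above the separated molecules at ωB97M-V/def2-TZVP//B3LYP-D3(BJ)/def2-SVP in the gas phase. Going from B3LYP-D3(BJ)/def2-SVP to ωB97M-V/def2-TZVP//B3LYP-D3(BJ)/def2-SVP, in electronic energy in the gas phase, raises the barrier, counted from the separated molecules, by 2.2 kcal/mol.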